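What do people actually mean by "the barrier" of this step, and which number is the right one to quote?

Let's start with the drawing, because the structures come before any number: `CC[C:5](=[O:3])[C@@:4](OC)([O-:2])[CH2:6]C#N>>CC[C@@:5]([O-:3])([C:4](OC)=[O:2])[CH2:6]C#N`. On the left, C4 carries the negatively charged oxygen O2, a methoxy group and the methylene carbon C6, which bears the cyano group. Next to C4 stands C5, the ketone carbon, with O3 and an ethyl group. The step drawn here, read from left to right, is a 1,2-shift of a carbon group in the alkoxide adduct of an aliphatic 1,2-diketone, the migration step of the benzilic ester rearrangement. Reading across, C6-C5 forms and C4-C6 breaks in the same step, so the methylene carbon moves from C4 to C5. O2-C4 rises to a double bond and C5-O3 drops to a single bond, and the negative charge now stands on O3.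

That leaves three questions for you. How high is the saddle point in each kind of energy? From which minimum is the count made? Where does the step lead?

We need a convention before any energy: the level is ωB97M-V/def2-TZVP//B3LYP-D3(BJ)/ma-def2-SVP (with p functions on hydrogen) in a conductor-like polarizable continuum model of water, the energies are given in electronic energy and a barrier is counted from the reactant at its lowest located minimum, unless something else is named; the geometries were optimised in that medium too. The calculation gives the step a barrier that comes to 15.5 kcal/mol in electronic energy above the reactant at its lowest located minimum at ωB97M-V/def2-TZVP//B3LYP-D3(BJ)/ma-def2-SVP (with p functions on hydrogen) in a conductor-like polarizable continuum model of water.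

Now go through the kinds of energy one at a time. Next in line stands a barrier that comes to 14.4 kcal/mol in electronic energy with zero-point energy above the reactant at its lowest located minimum at ωB97M-V/def2-TZVP//B3LYP-D3(BJ)/ma-def2-SVP (with p functions on hydrogen) in a conductor-like polarizable continuum model of water. Enthalpy comes next, with a barrier that comes to 14.3 kcal/mol in enthalpy above the reactant at its lowest located minimum at ωB97M-V/def2-TZVP//B3LYP-D3(BJ)/ma-def2-SVP (with p functions on hydrogen) in a conductor-like polarizable continuum model of water. For the free energy, the step shows a barrier that comes to 14.2 kcal/mol in free energy (harmonic, 1 atm) above the reactant at its lowest located minimum at ωB97M-V/def2-TZVP//B3LYP-D3(BJ)/ma-def2-SVP (with p functions on hydrogen) in a conductor-like polarizable continuum model of water. Seen as a shift, going from electronic energy to free energy (harmonic, 1 atm) at B3LYP-D3(BJ)/ma-def2-SVP (with p functions on hydrogen) in a conductor-like polarizable continuum model of water lowers the barrier, counted from the reactant at its lowest located minimum, by 1.3 kcal/mol.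

The low vibrational modes can also be treated separately. That treatment yields a barrier that comes to 14.2 kcal/mol in free energy (low modes after Grimme, 1 atm) above the reactant at its lowest located minimum at ωB97M-V/def2-TZVP//B3LYP-D3(BJ)/ma-def2-SVP (with p functions on hydrogen) in a conductor-like polarizable continuum model of water.

The standard state of a dissolved species is the reference pressure or concentration at which its free energy is quoted. On the molar standard state, the step carries a barrier that comes to 14.2 kcal/mol in free energy (harmonic, 1 M) above the reactant at its lowest located minimum at ωB97M-V/def2-TZVP//B3LYP-D3(BJ)/ma-def2-SVP (with p functions on hydrogen) in a conductor-like polarizable continuum model of water. With both choices made, the step shows a barrier that comes to 14.2 kcal/mol in free energy (low modes after Grimme, 1 M) above the reactant at its lowest located minimum at ωB97M-V/def2-TZVP//B3LYP-D3(BJ)/ma-def2-SVP (with p functions on hydrogen) in a conductor-like polarizable continuum model of water.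

Now for the starting point. Every count so far began at the reactant at its lowest located minimum. The path also has a minimum at its reactant end, and that is a starting point of its own. From there the step shows a barrier that comes to 11.3 kcal/mol in electronic energy above the minimum at the reactant end of the path at ωB97M-V/def2-TZVP//B3LYP-D3(BJ)/ma-def2-SVP (with p functions on hydrogen) in a conductor-like polarizable continuum model of water.

Finally, where does the step lead?

The step has a reaction energy of -8.1 kcal/mol in electronic energy between the minima at the two ends of the path at ωB97M-V/def2-TZVP//B3LYP-D3(BJ)/ma-def2-SVP (with p functions on hydrogen) in a conductor-like polarizable continuum model of water.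

It also has a reaction energy of -7.4 kcal/mol in electronic energy between the minima at the two ends of the path at B3LYP-D3(BJ)/ma-def2-SVP (with p functions on hydrogen) in a conductor-like polarizable continuum model of water.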